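Where on its path does the saddle point of the step `CC(=O)OC[C:4]#[N+:9][N-:7][CH:3]=[CH2:5]>>CC(=O)OC[C:4]1=[N:9][N:7]=[CH:3][CH2:5]1` lie, and where does that place the step among others of its class?

C4-C5 has to be made, and it is the one new bond; no bond breaks. Three further bonds change in the drawing: C4-N9 drops from a triple to a double bond, C3-C5 drops to a single bond, and N7-C3 rises to a double bond. N7-N9 is drawn as a single bond on both sides.

As drawn, from left to right, this step is a 1,5-electrocyclisation of an N-vinyl nitrile imine.

The reactant is an open chain, and its five reacting atoms run in the order C4, N9, N7, C3, C5. C4 is triply bonded to N9, which carries a formal positive charge. N7, next along the chain, carries a formal negative charge and is singly bonded to both N9 and C3. C3 and C5 form the vinyl group on N7. C3 bears one hydrogen, and C5 bears two, which makes it a methylene end. N9 and N7 bear neither hydrogen nor any other group.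

C4 bears the one substituent at the reacting atoms, a methylene group whose other bond goes to the oxygen of an acetate ester. The ester group thus stands one methylene away from C4, and none of its bonds is on the list of bonds that change.

In the product, C4 and C5 are bonded to each other, so a ring closes. It is a five-membered ring of C4, N9, N7, C3 and C5, and the two nitrogens stand next to each other in it. The drawn product carries no formal charges. C4 keeps its substituent and is doubly bonded to N9. C3 keeps its hydrogen and is doubly bonded to N7. C5 is now a ring methylene between C3 and C4. The new bond therefore joins the substituted carbon at one end of the chain to the methylene carbon at the other end, and the two carbon-nitrogen double bonds of the ring are linked through N7-N9.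

At B3LYP-D3(BJ)/def2-SVP in the gas phase: electronic energies, counted from the minimum at the reactant end of the path; a bond's progress is the share made of its change in Wiberg bond order between the path's two ends. 16.6 kcal/mol up to the saddle point, -37.6 kcal/mol from end to end of the path. The saddle point has C4-C5 at 2.41 Å (bond order 0.32). 25%: so far the forming bond has come at the saddle point; over 104 steps of the class, computed alike, the median is 26%, and the middle eight tenths run from 25% to 28%: this step lies at the lower edge of that span, within a point of its end. Halved at the median of their reaction energies, -39.9 kcal/mol, these steps show a median of 26% at the saddle points of the more downhill half and of 27% in the other half: within a point of each other: in this class the two halves do not part; this step is of the less downhill half. Three classes computed alike, in the order of their median reaction energies, each with that median and with the median of how far the bonds have come at its saddle points: this step's own class, 104 steps: -39.9 kcal/mol, 26%; 53 steps of the kind a 1,3-dipolar cycloaddition of a diazo compound to an imine: -14.6 kcal/mol, 37%; 53 steps of the kind a [2+2] cycloreversion of a 4-alkylidene beta-lactone to two ketenes: +24.5 kcal/mol, 57%. On a next step of this step's class allow for 2 points to either side of the class's median: eight of ten or more of its steps lie within that. With the geometries unchanged, a better level, ωB97M-V/def2-TZVP, gives this step a reaction energy of -49.5 kcal/mol. At ωB97M-V/def2-TZVP the median reaction energy for this step's class would be about -51 kcal/mol in place of -39.9 kcal/mol.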